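A: Which groups sit next to the metal in this step? `CCCN(CCC)[C@H]1CCn2c(ccc2[C:2](C(Cl)(Cl)Cl)=[O:4])C1.[RuH2:6]<-1<-2(<-[C-]#[O+])<-[P](C)(CC[NH:1]1CC[P]2(C)C)C>>CCCN(CCC)[C@H]1CCn2c(ccc2[C@H:2](C(Cl)(Cl)Cl)[O-:4])C1.[RuH+:6]<-1<-2(<-[C-]#[O+])<-[P](CC[NH:1]2CC[P]1(C)C)(C)C`

B: At the start Ru6 bears carbon monoxide and an amine pincer with two dimethylphosphino arms. Ru6 also holds H6 and another hydride, and N1 on the pincer carries H1. The other molecule is a ketone, with C2 between a pyrrole ring and a trichloromethyl group. At the start the two molecules form a single complex.

A: What does the step do?

B: The step is the shift of a hydride from a pincer complex of ruthenium to a carbonyl group, as far as the ion pair. In the drawing C2-H6 forms, and Ru6-H6 breaks.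

A: And the calculation?

B: The origin of structures and energies is OrbMol v2 (a neural network potential).

A: Take the forecast first.

B: The forecaster had the structures, the type of step, the method and a remark on the start, but no number. The forecaster judged that the strong, compact phosphino donors and the hydride opposite H6 made Ru6-H6 weak, polar and unusually hydridic, though the carbon monoxide drained some density away. It reasoned that the trichloromethyl group activated C2 and would stabilise the developing alkoxide, while the pyrrole ring only partly offset this. It expected H1 to stay on N1 and to hydrogen-bond to O4, easing the charge build-up at the saddle point and holding the ion pair together. It judged that the small methyl groups on phosphorus left easy access for an outer-sphere approach. It therefore expected a low barrier and an early saddle point, with C2-H6 still long and Ru6-H6 only slightly stretched. It reasoned that charge separation was costly and that the cation kept an open site, but it expected the alkoxide, the hydrogen bond and the electrostatic contact to compensate, leaving the step slightly downhill.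

A: What did the calculation find at the transition state?

B: C2-H6 is 1.77 Å at the saddle, and Ru6-H6 is 1.76 Å in the transition structure. The guess for C2-H6 in the transition state, 1.62 Å, turned out 0.15 Å too short, and the guess for Ru6-H6 in the transition structure, 1.80 Å, was 0.04 Å too long. O4···H1 reads 2.14 Å at the saddle, and N1-H1 is 1.02 Å in the transition state. O4-C2 is 1.23 Å in the transition state, and Ru6-N1 stands at 2.19 Å at the transition state. The angle Ru6-H6-C2 is 144° at the saddle, and at the transition state the angle N1-H1-O4 comes to 141°.

A: And after the step?

B: O4 is an alkoxide oxygen on C2, and Ru6 keeps the other hydride, the carbon monoxide and the pincer. The step ends at an ion pair, in which O4 is held by H1 on N1. At the end H6 still bridges to Ru6, although the drawing gives no bond. No bond lengths are given for the start and the end, as too few were checked.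

A: And the energies?

B: OrbMol v2 approximates ωB97M-V/def2-TZVPD; a small network taught at that level on like steps corrected its electronic energies. The electronic energies contain no zero-point energy, while a hydrogen moves in this step. Energies are gas-phase electronic energy, measured from the starting form. The path passes a saddle point 4.3 kcal/mol above the start. A single arrangement and conformer of the partners was followed, and a lower one is not ruled out. On the barrier the forecaster said 7.0 kcal/mol, which is 2.7 kcal/mol too high. The second minimum sits 5.7 kcal/mol below the first. The ion pair faces a return barrier of 10.0 kcal/mol. On end minus start the forecaster named -2.0 kcal/mol, which is 3.7 kcal/mol too high.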